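Student: When I change the level of theory, what happens to the barrier of this step?

Tutor: Let us start with the structures, before any energy: `N#CCC1CC[C:4](=[O+:9][O-:3])CC1>>N#CCC1CC[C:4]2(CC1)[O:9][O:3]2`. The reactant is built on a ring of six carbons. One ring carbon carries a cyanomethyl arm, a methylene group ending in the cyano group. Straight across the ring from that carbon stands C4. C4 has two ring methylene groups as neighbours and a double bond to O9. O9 bears a formal positive charge and is bonded to O3, a terminal oxygen with a formal negative charge. On the right of the arrow both formal charges are gone. C4-O3 is the new bond, and C4-O9 drops to a single bond. The oxygen-oxygen bond is drawn on both sides. The product has a three-membered ring of one carbon and two oxygens, and that carbon also belongs to the ring of six.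

As drawn, from left to right, this step is a closure of a carbonyl oxide to a dioxirane.

The saddle point and the minima on both sides were optimised at B3LYP-D3(BJ)/def2-SVP, and every other level here is a single point on those geometries. Three questions are open. What does going from the geometry's own level to another one do to the barrier? How high is the barrier at each level? And what reaction energy does each level give? Energies are given in electronic energy at B3LYP-D3(BJ)/def2-SVP in the gas phase and a barrier is counted from the reactant at its lowest located minimum, unless something else is named.

Take the shifts before the barriers themselves, one level at a time. Going from B3LYP-D3(BJ)/def2-SVP to M06-2X/def2-TZVP//B3LYP-D3(BJ)/def2-SVP, in electronic energy in the gas phase, moves the barrier, counted from the reactant at its lowest located minimum, by 0.5 kcal/mol: the two values count as about the same. Next, going from B3LYP-D3(BJ)/def2-SVP to PBE0-D3(BJ)/def2-TZVP//B3LYP-D3(BJ)/def2-SVP, in electronic energy in the gas phase, moves the barrier, counted from the reactant at its lowest located minimum, by 0.4 kcal/mol: the two values count as about the same. Then, going from B3LYP-D3(BJ)/def2-SVP to ωB97M-V/def2-TZVP//B3LYP-D3(BJ)/def2-SVP, in electronic energy in the gas phase, lowers the barrier, counted from the reactant at its lowest located minimum, by 2.7 kcal/mol. And for the last of these four, going from B3LYP-D3(BJ)/def2-SVP to ωB97X-D/def2-TZVP//B3LYP-D3(BJ)/def2-SVP, in electronic energy in the gas phase, moves the barrier, counted from the reactant at its lowest located minimum, by 0.1 kcal/mol: the two values count as about the same.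

Now the barrier itself, with each number carrying the name of its level. Keeping the structures of the saddle point and of the minima on both sides as B3LYP-D3(BJ)/def2-SVP gave them, the barrier in electronic energy above the reactant at its lowest located minimum in the gas phase is 21.6 kcal/mol at B3LYP-D3(BJ)/def2-SVP, 20.6 kcal/mol at B3LYP-D3(BJ)/def2-TZVP, 21.1 kcal/mol at M06-2X/def2-TZVP, 22.0 kcal/mol at PBE0-D3(BJ)/def2-TZVP, 18.9 kcal/mol at ωB97M-V/def2-TZVP and 21.5 kcal/mol at ωB97X-D/def2-TZVP.

That leaves the other end of the path, the product, taken level by level in the same order. The geometry's own level gives a reaction energy of -21.4 kcal/mol between the reactant and the product, each at its lowest located minimum, in electronic energy at B3LYP-D3(BJ)/def2-SVP in the gas phase. The next single point gives a reaction energy of -19.3 kcal/mol between the reactant and the product, each at its lowest located minimum, in electronic energy at B3LYP-D3(BJ)/def2-TZVP//B3LYP-D3(BJ)/def2-SVP in the gas phase. Then comes a reaction energy of -27.5 kcal/mol between the reactant and the product, each at its lowest located minimum, in electronic energy at M06-2X/def2-TZVP//B3LYP-D3(BJ)/def2-SVP in the gas phase. After it stands a reaction energy of -23.1 kcal/mol between the reactant and the product, each at its lowest located minimum, in electronic energy at PBE0-D3(BJ)/def2-TZVP//B3LYP-D3(BJ)/def2-SVP in the gas phase. The calculation continues with a reaction energy of -26.1 kcal/mol between the reactant and the product, each at its lowest located minimum, in electronic energy at ωB97M-V/def2-TZVP//B3LYP-D3(BJ)/def2-SVP in the gas phase. The list closes with a reaction energy of -24.0 kcal/mol between the reactant and the product, each at its lowest located minimum, in electronic energy at ωB97X-D/def2-TZVP//B3LYP-D3(BJ)/def2-SVP in the gas phase.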